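`[F:5][C:7][Cl:4].N#CC[SiH3:6]`

Carbon C7 in `[F:5][C:7][Cl:4]` carries one fluorine, F5, and one chlorine, Cl4, and has no other neighbour. Silicon Si6 in `N#CC[SiH3:6]` carries three hydrogens, among them H6, and a methylene that bears the cyano group. The reaction as drawn is `[F:5][C:7][Cl:4].N#CC[SiH3:6]>>N#CC[SiH2:6][C@H:7]([F:5])[Cl:4]`. The step drawn here, read from left to right, is an insertion of a singlet carbene into the Si-H bond of a hydrosilane. Reading the two sides against each other, C7-Si6 and C7-H6 are the new bonds, and Si6-H6 breaks; the fluorine and the chlorine stay on C7, and the methylene with its cyano group stays on Si6. In `N#CC[SiH2:6][C@H:7]([F:5])[Cl:4]`, C7 carries four different atoms: Si6, F5, Cl4 and the former H6.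

The saddle point and the minima on both sides were optimised at B3LYP-D3(BJ)/def2-SVP, and every other level named below is a single point on those structures. How high is the saddle point above the starting molecules? And how far does the number differ from level to level, for the barrier and for the reaction energy?

Unless something else is named, an energy here is an electronic energy at B3LYP-D3(BJ)/def2-SVP in the gas phase and a barrier is counted from the separated molecules. The step meets a barrier of 4.2 kcal/mol above the separated molecules, in electronic energy at B3LYP-D3(BJ)/def2-SVP in the gas phase. Across the step lies a reaction energy that comes to -70.6 kcal/mol between the separate, relaxed molecules of the two sides, in electronic energy at B3LYP-D3(BJ)/def2-SVP in the gas phase.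

At the first single point the step meets a barrier of 5.3 kcal/mol above the separated molecules, in electronic energy at M06-2X/6-31G(d)//B3LYP-D3(BJ)/def2-SVP in the gas phase. Across the step comes a reaction energy that comes to -72.1 kcal/mol between the separate, relaxed molecules of the two sides, in electronic energy at M06-2X/6-31G(d)//B3LYP-D3(BJ)/def2-SVP in the gas phase. With B3LYP-D3(BJ)/def2-SVP as the reference, M06-2X/6-31G(d)//B3LYP-D3(BJ)/def2-SVP gives a barrier, counted from the separated molecules, that is 1.1 kcal/mol higher, in electronic energy in the gas phase.

The next two levels share a functional and differ in basis set. Across the step the first of them gives a reaction energy that comes to -75.2 kcal/mol between the separate, relaxed molecules of the two sides, in electronic energy at PBE0-D3(BJ)/def2-SVP//B3LYP-D3(BJ)/def2-SVP in the gas phase. With B3LYP-D3(BJ)/def2-SVP as the reference, PBE0-D3(BJ)/def2-SVP//B3LYP-D3(BJ)/def2-SVP gives a barrier, counted from the separated molecules, that is 3.2 kcal/mol lower, in electronic energy in the gas phase. From two starting points the calculation has a barrier of 1.0 kcal/mol above the separated molecules, in electronic energy at PBE0-D3(BJ)/def2-SVP//B3LYP-D3(BJ)/def2-SVP in the gas phase and a barrier of 5.2 kcal/mol above the complex of the two partners, in electronic energy at PBE0-D3(BJ)/def2-SVP//B3LYP-D3(BJ)/def2-SVP in the gas phase. Keep basis-set superposition in mind: with a double-zeta basis, partners that sit close use each other's basis functions, so the complex and the saddle point both come out a few kcal/mol too low relative to the separated molecules.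

What comes with the other basis set? Across the step stands a reaction energy that comes to -73.0 kcal/mol between the separate, relaxed molecules of the two sides, in electronic energy at PBE0-D3(BJ)/def2-TZVP//B3LYP-D3(BJ)/def2-SVP in the gas phase. With B3LYP-D3(BJ)/def2-SVP as the reference, PBE0-D3(BJ)/def2-TZVP//B3LYP-D3(BJ)/def2-SVP gives a barrier, counted from the separated molecules, that is 3.0 kcal/mol lower, in electronic energy in the gas phase. The two barriers here are a barrier of 1.2 kcal/mol above the separated molecules, in electronic energy at PBE0-D3(BJ)/def2-TZVP//B3LYP-D3(BJ)/def2-SVP in the gas phase and a barrier of 4.3 kcal/mol above the complex of the two partners, in electronic energy at PBE0-D3(BJ)/def2-TZVP//B3LYP-D3(BJ)/def2-SVP in the gas phase.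

At the last single point the step meets a barrier of 6.5 kcal/mol above the separated molecules, in electronic energy at ωB97M-V/def2-TZVP//B3LYP-D3(BJ)/def2-SVP in the gas phase. Across the step lies a reaction energy that comes to -68.7 kcal/mol between the separate, relaxed molecules of the two sides, in electronic energy at ωB97M-V/def2-TZVP//B3LYP-D3(BJ)/def2-SVP in the gas phase. With B3LYP-D3(BJ)/def2-SVP as the reference, ωB97M-V/def2-TZVP//B3LYP-D3(BJ)/def2-SVP gives a barrier, counted from the separated molecules, that is 2.3 kcal/mol higher, in electronic energy in the gas phase.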